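The reactant `FC(F)[C:1]([O:7][CH2:2][CH:4]=[CH2:8])=[CH2:6]` is an ether in which O7 joins two unsaturated pieces. On one side O7 is bonded to C1, which carries a difluoromethyl group and a double bond to the terminal methylene C6. On the other side O7 is bonded to the methylene C2, which is followed by C4 and the terminal methylene C8 of an allyl group. The product `FC(F)[C:1](=[O:7])[CH2:6][CH2:8][CH:4]=[CH2:2]` is a ketone that keeps the difluoromethyl group on C1. Two bonds are made or lost outright. C6-C8 forms. O7-C2 breaks. The drawn structures show the remaining changes as well. C1-O7 rises to a double bond, and C2-C4 rises to a double bond. C6-C1 drops to a single bond, and C4-C8 drops to a single bond. At the transition state the reacting atoms form a ring of six atoms, in the boat shape.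

From the structures alone, a forecaster expected a single pericyclic shift around this ring. The forecaster reasoned that the boat arrangement should cost energy relative to a chair. It reasoned that the difluoromethyl group on C1 would stabilise negative character developing on the oxygen-bearing fragment, and that this should bring the barrier down again. The forecaster balanced these two effects into its guess for the barrier. The forecaster thought that the same substituent effect would let the loss of the carbon-oxygen bond run ahead of the making of the carbon-carbon bond. The forecaster judged the reaction to be strongly exothermic, so it expected an early transition state. It pictured one saddle point with no intermediate, and so the path should run in one stage.

Two conventions are needed to follow the path. For the energies, unless something else is named, an energy here is an electronic energy at B3LYP-D3(BJ)/def2-SVP in the gas phase, and a barrier is counted from the minimum at the reactant end of the path. For the bonds, by bond order is meant the Wiberg bond order in the IAO basis.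

The place to look at on the way from the reactant end is the top of the energy profile, with attention to the two ends of the ring where C6 faces C8 and O7 faces C2. There, 42% into the stretch of the path in which the bonds change, the electronic energy at B3LYP-D3(BJ)/def2-SVP in the gas phase stands at 27.7 kcal/mol above the minimum at the reactant end of the path; C6-C8 is 2.40 Å long (bond order 0.29), O7-C2 is 1.98 Å long (0.39). The height of this point is the path's own barrier: the calculation gives a barrier of 27.7 kcal/mol in electronic energy above the minimum at the reactant end of the path at B3LYP-D3(BJ)/def2-SVP in the gas phase. A single-point energy on the same geometries yields a barrier of 33.8 kcal/mol in electronic energy above the minimum at the reactant end of the path at ωB97M-V/def2-TZVP//B3LYP-D3(BJ)/def2-SVP in the gas phase. On the height, the blind forecast of 29.0 kcal/mol for the barrier in electronic energy above the minimum at the reactant end of the path at B3LYP-D3(BJ)/def2-SVP in the gas phase was 1.3 kcal/mol too high, which counts as a hit. As for where the saddle point stands among the bond changes, the blind forecast that the transition state would be early does not hold: judged by how far the bond changes have come, the transition state is central. Concerning the sequence of the two bonds, the forecast that O7-C2 would change before C6-C8 along the path holds: along the path C6-C8 lags behind O7-C2.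

What remains to be examined is the product end, where the same two contacts are read again beside the energy. 96% into the stretch of the path in which the bonds change, the electronic energy at B3LYP-D3(BJ)/def2-SVP in the gas phase stands at 0.6 kcal/mol below the minimum at the reactant end of the path; C6-C8 is 1.68 Å long (bond order 0.90), O7-C2 is 2.44 Å long (0.03). The blind forecast that the path would run in one stage holds: the path has a single stage.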